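Bonds to make and break, read off `N#Cc1cccc([C:3]#[N+:7][CH-:1][C:6](C#N)=[CH2:2])c1>>N#Cc1cccc([C:3]2=[N:7][CH:1]=[C:6](C#N)[CH2:2]2)c1`: C3-C2 forms, and the other drawn changes sit in the multiple bonds of the chain. The step drawn here, read from left to right, is a 1,5-electrocyclisation of a C-vinyl nitrile ylide.

Left side: an open chain with formal charges, plus on N7 and minus on C1. C3 is triple-bonded to N7 and carries the aryl ring, a benzene ring with a cyano group meta to C3. N7 is single-bonded to C1, a carbon with one hydrogen. C1 is joined to C6, which bears the second cyano group and is double-bonded to C2, a methylene end. The chain runs C3, N7, C1, C6, C2, with C3 and C2 as its two ends.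

Right side: a neutral molecule, an isomer of the left side, with no formal charges. It holds a five-membered ring of one nitrogen and four carbons. The new single bond C3-C2 closes that ring by joining the two chain ends. No bond breaks outright in the drawing. C3-N7 is triple on the left and double on the right. C6-C2 drops to a single bond. C1-C6 rises to a double bond, and C6 bears its cyano group on that double bond. On the right, C3 carries the aryl ring and the double bond to N7, and C2, with its two hydrogens, is the ring methylene between C3 and C6.

By reaction energy is meant the difference between the reactant and the product, each at its lowest located minimum; the energies are electronic, in the gas phase; one set of geometries, optimised at B3LYP-D3(BJ)/def2-SVP, serves both levels. This step's reaction energy is -45.5 kcal/mol at B3LYP-D3(BJ)/def2-SVP and -54.1 kcal/mol at ωB97M-V/def2-TZVP; the shift is -8.6 kcal/mol. Over 145 counted steps of this class, the median shift is -8.9 kcal/mol and eight of ten fall between -9.8 kcal/mol and -7.4 kcal/mol; this step is among those counted and lies inside that span. Given a further step of the class, the reaction energy at ωB97M-V/def2-TZVP is estimated as the one at B3LYP-D3(BJ)/def2-SVP less 8.9 kcal/mol; 1.5 kcal/mol is the margin (how far that span reaches from its median); what the margin covers is the shift's spread among the counted steps, not the error of either level. Applied to this step, the rule turns -45.5 kcal/mol into -54.4 kcal/mol (less 8.9 kcal/mol); the calculation at ωB97M-V/def2-TZVP has -54.1 kcal/mol, a gap of 0.3 kcal/mol, inside the margin; the rule aside, 8.6 kcal/mol separates the value at B3LYP-D3(BJ)/def2-SVP from the value at ωB97M-V/def2-TZVP.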